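In `c1coc(/[N:3]=[CH:5]/[CH:8]=[N+:2]=[N-:4])c1>>c1coc(-[n:3]2[n:4][n:2][cH:8][cH:5]2)c1` the bond to be made is N3-N4, and the double bonds to be given up are N3-C5 and the carbon-nitrogen bond at C8. As drawn, from left to right, this step is a ring closure of an alpha-diazoimine to a 1,2,3-triazole.

On the left stands an open chain. A furan ring carries N3 through the ring carbon next to its oxygen, N3 is double-bonded to C5, C5 is singly bonded to C8, and C8 ends in the diazo group. In that group N2 is the central nitrogen, with a formal positive charge, and N4 is the terminal nitrogen, with a formal negative charge. C5 and C8 each carry one hydrogen. On the right stands one neutral molecule, the triazole: a ring of five atoms, three of them adjacent nitrogens and two of them carbons, with the furan ring as the substituent on a ring nitrogen. N3-N4 is the new bond, and it closes the ring between the nitrogen that bears the furan ring and the terminal nitrogen of the diazo group. N3, bonded to two atoms on the left, is bonded to three on the right; N4, bonded to one atom on the left, is bonded to two. The two bonds given up are single bonds on the right, and C5-C8 rises to a double bond. The formal charges on N2 and N4 are gone from the drawing.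

Both reaction energies are differences between the minima at the two ends of the path, product side less reactant side; in this class one molecule becomes another; the geometries, the harmonic frequencies and the energies all come from one level, B3LYP-D3(BJ)/def2-SVP in the gas phase. The correction of this step is +2.0 kcal/mol: its reaction energy is -11.1 kcal/mol in electronic energy and -9.1 kcal/mol with zero-point energy. Every vibration keeps some energy even at absolute zero, its zero-point energy; no molecule is gained or lost here, so the correction reflects stiffer or softer vibrations, not more or fewer of them. Over 550 computed steps of every class in which one molecule becomes another (up to 23 non-hydrogen atoms), the corrections have their median at +0.3 kcal/mol; -1.0 kcal/mol to +2.1 kcal/mol holds four in five; for any such step of a class not counted here the electronic reaction energy stands as the estimate; margin 1.8 kcal/mol. In this one class 38 steps are counted: median correction +2.0 kcal/mol, four fifths of them between +2.0 kcal/mol and +2.2 kcal/mol; the step told here stands at the lower end of that range. The finer rule puts the reaction energy with zero-point energy of a further step of the class at its electronic reaction energy plus 2.0 kcal/mol, margin 0.2 kcal/mol, as far as that range reaches from the median; both margins are on the correction between the two kinds of energy, neither on the level's own error. Here the rule by the count of molecules leaves -11.1 kcal/mol as it stands, and the calculation gives -9.1 kcal/mol: a gap of 2.0 kcal/mol, outside that rule's margin of 1.8 kcal/mol. The class's rule on this step: -11.1 kcal/mol plus 2.0 kcal/mol gives -9.1 kcal/mol, which is the computed value to the tenth; on this step the class's rule is the closer of the two.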